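A: Start from the drawing: `CC[C:4]1(CC)[CH:7]=[CH:6][CH:1]=[CH:8][CH2:5][S:9]1(=O)=O>>CC[C:4](CC)=[CH:7]/[CH:6]=[CH:1]\[CH:8]=[CH2:5].O=[S:9]=O`. C4 bears two ethyl groups and is bonded to S9, which carries two oxygens. C5, the other carbon on S9, is a methylene end. Beside C4 sits C7, and beside C5 sits C8. The ring has two double bonds, C7-C6 and C1-C8, with C6-C1 as the single bond between them.

B: What kind of step is this?

A: As drawn, from left to right, this step is a cheletropic loss of sulfur dioxide from a 2,7-dihydrothiepine 1,1-dioxide to a hexa-1,3,5-triene whose middle double bond is cis along the chain.

B: So what changes in the frame?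

A: C4-S9 breaks and C5-S9 breaks. C4-C7 rises to a double bond, C6-C1 rises to a double bond, and C8-C5 rises to a double bond. Meanwhile C7-C6 drops to a single bond and C1-C8 drops to a single bond.

B: What would one estimate from the structures alone?

A: The forecaster reasoned that C4-S9 would be the weaker carbon-sulfur bond. It reasoned that the two ethyl groups and the neighbouring double bond would stabilise any loosening at C4. It expected the seven-membered ring to allow the necessary twist. Both points should bring the barrier down.

B: And the energy balance of the whole step?

A: The forecaster mistakenly argued that two carbon-sulfur bonds would be traded for two new carbon-carbon pi bonds, though the net gain from diene to triene is only one. It assumed that the sulfur-oxygen bonds would gain only a little. It expected the conjugated triene to offset part of that cost. The step should then be slightly uphill in electronic energy.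

B: Let us have numbers. What do they refer to?

A: Unless something else is named, an energy here is an electronic energy at ωB97M-V/def2-TZVP on geometries from B3LYP-D3(BJ)/def2-SVP in the gas phase, and a barrier is counted from the reactant at its lowest located minimum.

B: How high is the saddle point?

A: The calculation gives a 34.6 kcal/mol barrier in electronic energy above the reactant at its lowest located minimum at ωB97M-V/def2-TZVP//B3LYP-D3(BJ)/def2-SVP in the gas phase. The blind forecast of 29.0 kcal/mol for the barrier in electronic energy above the reactant at its lowest located minimum at ωB97M-V/def2-TZVP//B3LYP-D3(BJ)/def2-SVP in the gas phase was 5.6 kcal/mol too low.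

B: What do other levels give on the same structures?

A: Keeping the structures of the saddle point and of the minima on both sides as B3LYP-D3(BJ)/def2-SVP gave them, the barrier in electronic energy above the reactant at its lowest located minimum in the gas phase is 18.8 kcal/mol at B3LYP-D3(BJ)/def2-SVP, 18.2 kcal/mol at B3LYP/6-31G(d), 20.2 kcal/mol at B3LYP-D3(BJ)/6-31G(d), 29.9 kcal/mol at PBE0-D3(BJ)/def2-TZVP and 34.6 kcal/mol at ωB97M-V/def2-TZVP.

B: And set against the level of the geometries themselves?

A: Set against B3LYP-D3(BJ)/def2-SVP, B3LYP/6-31G(d)//B3LYP-D3(BJ)/def2-SVP moves the barrier, counted from the reactant at its lowest located minimum, by 0.6 kcal/mol, which counts as about the same, both in electronic energy in the gas phase. Set against B3LYP-D3(BJ)/def2-SVP, B3LYP-D3(BJ)/6-31G(d)//B3LYP-D3(BJ)/def2-SVP raises the barrier, counted from the reactant at its lowest located minimum, by 1.4 kcal/mol, both in electronic energy in the gas phase. Set against B3LYP-D3(BJ)/def2-SVP, PBE0-D3(BJ)/def2-TZVP//B3LYP-D3(BJ)/def2-SVP raises the barrier, counted from the reactant at its lowest located minimum, by 11.1 kcal/mol, both in electronic energy in the gas phase.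

B: Where does the step lead?

A: The path ends with a 16.2 kcal/mol reaction energy in electronic energy between the minima at the two ends of the path at ωB97M-V/def2-TZVP//B3LYP-D3(BJ)/def2-SVP in the gas phase. It also shows a 7.1 kcal/mol reaction energy in electronic energy between the minima at the two ends of the path at B3LYP-D3(BJ)/def2-SVP in the gas phase. The step carries a 16.0 kcal/mol reaction energy in electronic energy between the separate, relaxed molecules of the two sides at ωB97M-V/def2-TZVP//B3LYP-D3(BJ)/def2-SVP in the gas phase. The blind forecast of 4.0 kcal/mol for the reaction energy in electronic energy between the separate, relaxed molecules of the two sides at ωB97M-V/def2-TZVP//B3LYP-D3(BJ)/def2-SVP in the gas phase was 12.0 kcal/mol too low.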